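`C[CH:8]=[CH2:7].C[CH2:5][CH:4](C)[NH2:3]`

The bonds to make are C7-H3 and C8-C5, and the bonds to break are H3-N3 and C5-C4, in the reaction `C[CH:8]=[CH2:7].C[CH2:5][CH:4](C)[NH2:3]>>[H]/[N:3]=[CH:4]/C.C[CH:8]([CH3:7])[CH2:5]C`. Read as a scheme, the alkene `[CH2:7]=[CH:8]C` meets the amine `C[CH2:5][CH:4](C)[NH2:3]`, and the amine gives away two things. H3 leaves N3 and moves to C7, the methylene end of the alkene. The ethyl group on C4, with C5 as its attached carbon, moves to C8, the alkene carbon that carries the methyl group. What remains on the amine side is N3 on C4, and C4-N3 rises to a double bond in `[H]/[N:3]=[CH:4]/C`. On the alkene side C8-C7 drops to a single bond, and C7 is now a methyl group in `C[CH2:5][CH:8](C)[CH3:7]`. N3 keeps its other hydrogen, and C4 keeps its methyl group and its own hydrogen. Going round from C7 through H3, N3, C4 and C5 to C8 and back to C7, the reacting atoms form a ring of six atoms at the transition state. The scheme holds nothing else: two neutral molecules in, two neutral molecules out. Anyone planning such a double transfer wants to know what it costs in energy and where the top of the climb sits.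

To follow it along the path, energies are given in electronic energy at B3LYP-D3(BJ)/def2-SVP in the gas phase, unless something else is named, and a barrier is counted from the complex of the two partners. By bond order is meant the Wiberg bond order in the IAO basis. The path runs in one stage. The atoms to watch on this path are H3, between N3 and C7, and C5, between C4 and C8. At 4% of the stretch of the path in which the bonds change the electronic energy at B3LYP-D3(BJ)/def2-SVP in the gas phase is 43.8 kcal/mol above the complex of the two partners, with C7-H3 at 1.96 Å (bond order 0.04), C8-C5 at 2.66 Å (0.02), H3-N3 at 1.02 Å (0.88), C5-C4 at 1.96 Å (0.84).

Where does the transition state lie? The transition state comes at 53% of the stretch of the path in which the bonds change. How high is the barrier there? The calculation gives a barrier in electronic energy above the complex of the two partners at B3LYP-D3(BJ)/def2-SVP in the gas phase that comes to 84.7 kcal/mol. Next to it stands a barrier in electronic energy above the complex of the two partners at ωB97M-V/def2-TZVP//B3LYP-D3(BJ)/def2-SVP in the gas phase that comes to 95.8 kcal/mol. How far have the four forming and breaking bonds come at the transition state? The four forming and breaking bonds have made 46% of their change in bond order at the transition state, on average: by that measure (under 40% early, over 60% late) it is central; where it lies on the way, in per cent of the stretch, is another measure. Now C5-C4 against the other three bonds: at the transition state, C5-C4 is further along than C7-H3, C5-C4 is further along than C8-C5 at the transition state, and C5-C4 is further along than H3-N3 at the transition state.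

On the far side of the transition state, look again at H3, between N3 and C7, and at C5, between C4 and C8. At 96% of the stretch of the path in which the bonds change the electronic energy at B3LYP-D3(BJ)/def2-SVP in the gas phase is 35.5 kcal/mol above the complex of the two partners, with C7-H3 at 1.09 Å (bond order 0.87), C8-C5 at 1.82 Å (0.94), H3-N3 at 1.75 Å (0.08), C5-C4 at 2.68 Å (0.02). At 96% of that stretch the path is not yet at its end: the energy there lies 42.9 kcal/mol above the minimum at the product end of the path. The calculation closes with a reaction energy of -7.4 kcal/mol in electronic energy between the minima at the two ends of the path at B3LYP-D3(BJ)/def2-SVP in the gas phase.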